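`CC1(C)Cc2o/c(=N\C3CCCCC3)sc2[C:1](=[O:2])C1.[IrH+:6]<-1<-2<-3<-4<-5([O:7]CC[NH:4]5C)<-[c]5([c]4([c]1([c-]2(C)[c]35C)C)C)C`

Beside Ir6 we draw the hydride H6 and the nitrogen N4, which carries the proton H4, and alongside that complex we write the ketone with its carbon C1 and oxygen O2: `CC1(C)Cc2o/c(=N\C3CCCCC3)sc2[C:1](=[O:2])C1.[IrH+:6]<-1<-2<-3<-4<-5([O:7]CC[NH:4]5C)<-[c]5([c]4([c]1([c-]2(C)[c]35C)C)C)C>>CC1(C)Cc2o/c(=N\C3CCCCC3)sc2[C@H:1]([OH:2])C1.[Ir+:6]<-1<-2<-3<-45(<-[c]6(C)[c]4(C)[c]3([c-]2(C)[c]16C)C)[O:7]CC[N:4]5C`.
The ligands on Ir6 at the start include pentamethylcyclopentadienyl and an amino alkoxide. Both geometries and energies come from OrbMol v2 (a neural network potential). An arrow marks a ligand atom that lends electrons to the metal, and neighbouring carbons with arrows are held side-on as one unit, and the charges drawn on the metal and on its ring cancel, and the complex is neutral. What happens here is the reduction of a carbonyl group by an iridium hydride and the amine bound beside it. By the drawing, C1-H6 and O2-H4 form, and Ir6-H6 and N4-H4 break. The two drawn molecules make up one complex at the start and at the end.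

The forecaster saw the structures, the type of step, the method and a remark on the start, and no number. The forecaster read the step as a concerted outer-sphere delivery, with H6 passing to C1 and H4, already hydrogen-bonded to O2, following slightly behind. It took the pentamethylcyclopentadienyl ring and the alkoxide oxygen O7 as pushing electrons into iridium, which made the hydride strongly donating and favoured a low barrier. Against that it set a weak acceptor: the carbonyl resembled a vinylogous ester, and hydride addition gave up that push-pull stabilisation, which pointed to a somewhat late saddle and a barrier above that of a simple aryl ketone. It judged C1 fairly hindered by its ring, and it weighed some dispersion contact with the pentamethylcyclopentadienyl group against some crowding. It expected a mildly uphill step, as lost conjugation and an unsaturated metal offset the new carbon-hydrogen and oxygen-hydrogen bonds, with a hydrogen bond from the product alcohol to N4 or O7 recovering part of that.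

We walk the hydride along the board first. Ir6-H6 is 1.60 Å at the outset and 1.95 Å at the top, and C1-H6 is 1.24 Å at the top and 1.10 Å at the finish. For Ir6-H6 in the transition structure the forecast stood at 1.76 Å, 0.19 Å too short, and on C1-H6 at the saddle the forecaster offered 1.50 Å, which is 0.26 Å too long. Next we chase the proton. N4-H4 is 1.02 Å at the outset and 1.11 Å at the top, and O2-H4 is 0.98 Å at the finish. No length is given for O2-H4 at the transition state, where the method is less sure. At the transition state the hydride lies nearer to carbon than to the metal but still bridges both, and the proton is on the move. Then we check the atoms around the moving pair. At the top O2-C1 comes to 1.32 Å; it is 1.22 Å at the outset and 1.41 Å at the finish, and at the top Ir6-N4 measures 2.11 Å; it is 2.16 Å at the outset and 1.96 Å at the finish. At the outset Ir6-O7 is 2.07 Å, at the top 2.01 Å, at the finish 1.97 Å. The angle Ir6-H6-C1 is 155° at the top. The aromatic ring on C1 faces the ring ligand of Ir6, and the opposite arrangement was not computed.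

OrbMol v2 aims to copy ωB97M-V/def2-TZVPD, and a small network trained at this level on similar steps corrected its electronic energies. Now we turn to the energies and write them in one column. Counting starts at the starting form, in gas-phase electronic energy. The column opens with a climb of 20.9 kcal/mol to the saddle point. A single arrangement and conformer of the partners was followed, and a lower one is not ruled out. The guess of 12.0 kcal/mol for the barrier lay 8.9 kcal/mol too low. The end lies 7.1 kcal/mol above the start, which leaves 13.8 kcal/mol for the reverse step. The guess for the end minus the start, 4.0 kcal/mol, proved 3.1 kcal/mol too low. Electronic energies include no zero-point energy, while a hydrogen moves in this step.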